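`C[C:3]1=[CH:6][CH:7]=[C:4](c2ccco2)[CH2:2][S:10](=O)(=O)[CH2:5]1>>C[C:3](/[CH:6]=[CH:7]\[C:4](c1ccco1)=[CH2:2])=[CH2:5].O=[S:10]=O`

`C[C:3]1=[CH:6][CH:7]=[C:4](c2cc(F)cc(F)c2)[CH2:2][S:10](=O)(=O)[CH2:5]1>>C[C:3](/[CH:6]=[CH:7]\[C:4](c1cc(F)cc(F)c1)=[CH2:2])=[CH2:5].O=[S:10]=O`

Each of the two reactions drawn here, read from left to right, is a cheletropic loss of sulfur dioxide from a 2,7-dihydrothiepine 1,1-dioxide to a hexa-1,3,5-triene whose middle double bond is cis along the chain.

What stays the same in the 2-furyl member and the 3,5-difluorophenyl member is the skeleton: each reactant is a ring of seven atoms, six carbons and one sulfur, and the sulfur bears two oxygens. Around the ring run C2, C4, C7, C6, C3, C5 and S10, with double bonds at C4-C7 and C6-C3. S10 stands between the two methylene carbons C2 and C5, and a methyl group sits on C3. In each reaction, C2-S10 and C5-S10 break. No pair of atoms that stands apart in the reactant becomes bonded. C2-C4 rises to a double bond, C7-C6 rises to a double bond and C3-C5 rises to a double bond. C4-C7 drops to a single bond, and C6-C3 drops to a single bond. The one group that differs stands on C4. The 2-furyl member has a furan ring there, attached through the carbon next to the ring oxygen. The 3,5-difluorophenyl member has a benzene ring there, with a fluorine on each of the two positions meta to the attachment. The neighbours of C4 remain C2, C7 and this group, and C2 is one end of a breaking bond. The products are sulfur dioxide, which holds S10 and its two oxygens, and an open chain of six carbons in the sequence C2, C4, C7, C6, C3, C5, with the methyl group on C3 and the varied group on C4.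

The barriers are given at B3LYP-D3(BJ)/def2-SVP, in the gas phase, all of them; both members' barriers are counted from the reactant at its lowest located minimum; a gap is called only where it is larger than 1.0 kcal/mol; both kinds of energy are computed on one set of geometries, optimised at B3LYP-D3(BJ)/def2-SVP, with the harmonic frequencies from there; for the free energies every molecule counts as an ideal gas at 1 atm and 298.15 K. The 2-furyl member's barrier stands at 20.5 kcal/mol and the 3,5-difluorophenyl member's at 22.7 kcal/mol in electronic energy: the two lie 2.2 kcal/mol apart, and the 2-furyl member has the lower barrier. In free energy the barrier is 17.5 kcal/mol for the 2-furyl member and 19.0 kcal/mol for the 3,5-difluorophenyl member: the two lie 1.5 kcal/mol apart, and the 2-furyl member has the lower barrier. The barriers move by -3.0 kcal/mol for the 2-furyl member and by -3.7 kcal/mol for the 3,5-difluorophenyl member between electronic energy and free energy; the gap between the two, counted as the 3,5-difluorophenyl member's barrier less the 2-furyl member's, changes from +2.2 kcal/mol to +1.5 kcal/mol, by 0.7 kcal/mol. Among 128 counted pairs that 92 reactions of the class form, a single barrier moves by a median of 4.3 kcal/mol, the gap of a pair by a median of 0.4 kcal/mol, signs left aside; eight of ten gaps stay within 0.8 kcal/mol; among the 67 pairs with a called gap in electronic energy the order is the same in free energy for 53, the other way round for none and too close to call for 14; this pair is one of those counted. Should a further pair of this class come up, the gap in electronic energy carries over to free energy as it is, within 0.8 kcal/mol in eight cases of ten; against a gap's 0.4 kcal/mol, a barrier's own median move is 4.3 kcal/mol: twice as much or more; none of these numbers says how accurate the harmonic treatment is. With 0.7 kcal/mol, the move of this pair's gap lies within the allowance of 0.8 kcal/mol; the 2-furyl member has the lower barrier in electronic energy and in free energy alike: the order holds.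

How often such an estimate holds was counted on some computed cases of the class; for further cases it may hold less often.

With the geometries unchanged, a better level, ωB97M-V/def2-TZVP, gives electronic barriers of 37.7 kcal/mol for the 2-furyl member and 38.5 kcal/mol for the 3,5-difluorophenyl member. By those values the two barriers are too close to rank. In free energy, by the same corrections as above, they become 34.7 kcal/mol for the 2-furyl member and 34.8 kcal/mol for the 3,5-difluorophenyl member, so there the two barriers are too close to rank.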